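`FC(F)[CH2:5][OH:9].FC(F)[C:4](C(F)(F)F)=[O:2]`

In the alcohol, C5 carries a difluoromethyl group and the hydroxyl oxygen O9, which in turn carries H9. In the ketone, the carbonyl carbon C4 carries a difluoromethyl group and a trifluoromethyl group, and O2 is its carbonyl oxygen. The step as drawn is `FC(F)[CH2:5][OH:9].FC(F)[C:4](C(F)(F)F)=[O:2]>>FC(F)[CH:5]=[O:9].FC(F)[C@@H:4](C(F)(F)F)[OH:2]`. As drawn, from left to right, this step is an uncatalysed transfer of two hydrogens from an alcohol to a carbonyl group. H5 moves from C5 to C4, and H9 moves from O9 to O2. Thus H5-C5 and O9-H9 break, H5-C4 and H9-O2 form, C5-O9 rises to a double bond, and C4-O2 drops to a single bond.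

The forecaster reasoned that an uncatalysed transfer would be costly because both hydrogens would have to move at once. The two fluorinated groups on C4 should make that carbon eager to accept hydride, which should lower the barrier. The forecaster argued that the difluoromethyl group on C5 would make the hydride there harder to release. The gain at C4 was expected to outweigh that loss. The forecaster reasoned that converting the doubly fluorinated ketone into a secondary alcohol would be strongly favourable. The new aldehyde should also be destabilised by its one fluorinated neighbour. The forecaster concluded that the net exchange would release energy.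

How high is the barrier? The setting, unless another is named: electronic energy, ωB97M-V/def2-TZVP//B3LYP-D3(BJ)/def2-SVP, the gas phase, with a barrier measured from the separated molecules. The calculation finds a 27.5 kcal/mol barrier at ωB97M-V/def2-TZVP//B3LYP-D3(BJ)/def2-SVP in the gas phase, in electronic energy, above the separated molecules. The blind forecast of 36.0 kcal/mol for the barrier in electronic energy above the separated molecules at ωB97M-V/def2-TZVP//B3LYP-D3(BJ)/def2-SVP in the gas phase turned out 8.5 kcal/mol too high.

This bare electronic energy is only the starting kind of energy. Zero-point energy is the vibrational energy that a molecule keeps even in its lowest state. With this term included, the saddle point carries a 24.1 kcal/mol barrier at ωB97M-V/def2-TZVP//B3LYP-D3(BJ)/def2-SVP in the gas phase, in electronic energy with zero-point energy, above the separated molecules. Enthalpy is the next kind of energy, and it comes with a 23.5 kcal/mol barrier at ωB97M-V/def2-TZVP//B3LYP-D3(BJ)/def2-SVP in the gas phase, in enthalpy, above the separated molecules. Passing to free energy yields a 37.4 kcal/mol barrier at ωB97M-V/def2-TZVP//B3LYP-D3(BJ)/def2-SVP in the gas phase, in free energy (harmonic, 1 atm), above the separated molecules. Treating the low modes after Grimme yields a 38.1 kcal/mol barrier at ωB97M-V/def2-TZVP//B3LYP-D3(BJ)/def2-SVP in the gas phase, in free energy (low modes after Grimme, 1 atm), above the separated molecules. The standard state comes next, with a 35.5 kcal/mol barrier at ωB97M-V/def2-TZVP//B3LYP-D3(BJ)/def2-SVP in the gas phase, in free energy (harmonic, 1 M), above the separated molecules in the harmonic treatment and a 36.2 kcal/mol barrier at ωB97M-V/def2-TZVP//B3LYP-D3(BJ)/def2-SVP in the gas phase, in free energy (low modes after Grimme, 1 M), above the separated molecules with the low modes after Grimme.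

Beyond the saddle point, the path leads on to the aldehyde and the secondary alcohol. The step has a -4.2 kcal/mol reaction energy at ωB97M-V/def2-TZVP//B3LYP-D3(BJ)/def2-SVP in the gas phase, in electronic energy, between the minima at the two ends of the path. The path also carries a -3.7 kcal/mol reaction energy at B3LYP-D3(BJ)/def2-SVP in the gas phase, in electronic energy, between the minima at the two ends of the path. The two sides show a -4.0 kcal/mol reaction energy at ωB97M-V/def2-TZVP//B3LYP-D3(BJ)/def2-SVP in the gas phase, in electronic energy, between the separate, relaxed molecules of the two sides. The blind forecast of -9.0 kcal/mol for the reaction energy in electronic energy between the separate, relaxed molecules of the two sides at ωB97M-V/def2-TZVP//B3LYP-D3(BJ)/def2-SVP in the gas phase turned out 5.0 kcal/mol too low.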